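Begin with the drawing and trust nothing else yet: `CC(C)[C:9]#[N+:6][C-:5](C)[C:1](C)=[O:4]>>CC(C)[c:9]1[o:4][c:1](C)[c:5](C)[n:6]1`. C9 carries an isopropyl group and is joined to N6 by a triple bond, and N6 bears the formal plus charge. The neighbouring C5 bears the formal minus charge and a methyl group, and is bonded to C1. C1 holds a methyl group of its own and a double bond to O4.

The step drawn here, read from left to right, is a ring closure of a C-acyl nitrile ylide to an oxazole.

The product is drawn with a five-membered ring. Only one new bond appears in the drawing: C9-O4 forms, and no bond is drawn as broken. Three other links change their drawn character. C9-N6 is a triple bond on the left and a ring bond on the right; C1-O4 is a double bond on the left and a ring bond on the right; C5-C1 is a single bond on the left and a ring bond on the right.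

By bond order is meant the Wiberg bond order in the IAO basis, by charge the IAO charge, at B3LYP-D3(BJ)/def2-SVP.

What has to be known? How far apart are C9 and O4 at the saddle point, and how much of their bond exists there? The calculation has C9-O4 at 2.49 Å at the transition state, to be set beside C9-O4 at 1.36 Å at the product end of the path. The optimised structure has C9-O4 with a bond order of 0.17 at the transition state, and C9-O4 has covered 10% of the way to its product bond order. The saddle point is early.

What of the three links that change their drawn character? The same structure shows C9-N6 with a bond order of 2.12 at the transition state, C1-O4 with a bond order of 1.65 and C5-C1 with a bond order of 1.16.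

Does charge shift at the two ends of the forming bond on the way there? The carbon end goes with a charge of 0.04 e on C9 at the reactant end of the path beside a charge of 0.11 e on C9 at the transition state. The oxygen end goes with a charge of -0.46 e on O4 at the reactant end of the path beside a charge of -0.47 e on O4 at the transition state.

Is this structure a genuine saddle point? Its vibrations include a single imaginary frequency of 135i cm-1.

How high is the climb to it? Here the level is ωB97M-V/def2-TZVP//B3LYP-D3(BJ)/def2-SVP in the gas phase, energies are told in free energy (low modes after Grimme, 1 M) and a barrier is measured from the minimum at the reactant end of the path, save where something else is named. How much of the answer hangs on the functional and the basis set? Keeping the structures of the saddle point and of the minima on both sides as B3LYP-D3(BJ)/def2-SVP gave them, the barrier in free energy (low modes after Grimme, 1 M) above the minimum at the reactant end of the path in the gas phase is 1.7 kcal/mol at B3LYP-D3(BJ)/def2-SVP, 1.4 kcal/mol at B3LYP-D3(BJ)/6-31G(d), 1.6 kcal/mol at ωB97X-D/def2-SVP, 1.9 kcal/mol at ωB97X-D/def2-TZVP and 0.9 kcal/mol at ωB97M-V/def2-TZVP.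

What happens once a continuum surrounds the molecule? At B3LYP-D3(BJ)/def2-SVP, in electronic energy, the SMD (solvation model based on density) continuum model of acetonitrile in place of the gas phase raises the barrier, counted from the reactant at its lowest located minimum, by 1.4 kcal/mol. At B3LYP-D3(BJ)/def2-SVP, in electronic energy, a conductor-like polarizable continuum model of toluene in place of the gas phase moves the barrier, counted from the reactant at its lowest located minimum, by 0.6 kcal/mol: the two values count as about the same.

Where does the step end? The path closes with a -48.1 kcal/mol reaction energy between the minima at the two ends of the path, in free energy (low modes after Grimme, 1 M) at ωB97M-V/def2-TZVP//B3LYP-D3(BJ)/def2-SVP in the gas phase.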